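`[OH+]=C([C:9](F)=[CH2:8])[C:7](C(F)(F)F)=[CH2:2]`

The bonds that have to change are C8-C2, C8-C9 and C7-C2, and the reaction as drawn places them: `[OH+]=C([C:9](F)=[CH2:8])[C:7](C(F)(F)F)=[CH2:2]>>OC1=[C:7](C(F)(F)F)[CH2:2][CH2:8][C+:9]1F`. As drawn, from left to right, this step is a Nazarov cyclisation.

What is the reactant? The species `[OH+]=C([C:9](F)=[CH2:8])[C:7](C(F)(F)F)=[CH2:2]` is a protonated ketone, with the positive charge drawn on an oxygen that carries one hydrogen. The carbon of that group bears two unsaturated arms. One arm holds the C8-C9 double bond, with fluorine on C9 and a methylene end at C8. The other arm holds the C7-C2 double bond, with the trifluoromethyl group on C7 and a methylene end at C2.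

Which atoms meet? The two methylene ends do: C8 and C2 stand at the tips of the two arms, and C8-C2 is the new bond. It is the one bond that forms in this step, and no atom or group leaves.

What becomes of the two double bonds? C8-C9 drops to a single bond. C7-C2 drops to a single bond as well.

What does the product hold? The species `OC1=[C:7](C(F)(F)F)[CH2:2][CH2:8][C+:9]1F` has a new ring of five carbon atoms: C7, C2, C8, C9 and the carbon that bears the oxygen. The positive charge is now drawn on C9, which keeps its fluorine. The oxygen is now a neutral hydroxyl group, on a carbon that is double-bonded to C7, and C7 keeps the trifluoromethyl group. C2 and C8 are now ring methylene groups.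

The geometries come from B3LYP-D3(BJ)/def2-SVP; the barriers, electronic energies in the gas phase, count from the reactant at its lowest located minimum. The barrier of this step: 19.3 kcal/mol at B3LYP-D3(BJ)/def2-SVP; 17.8 kcal/mol at B3LYP-D3(BJ)/def2-TZVP; the move, -1.5 kcal/mol. Over 130 steps of the class, computed alike, that change has a median of -0.4 kcal/mol; its middle eight tenths run from -1.5 kcal/mol to +0.2 kcal/mol: this step lies at the lower edge of that span. The class's median move, -0.4 kcal/mol, is small: what counts on a next step of this class computed alike is the allowance: the barrier at B3LYP-D3(BJ)/def2-SVP with the median added came within 1.1 kcal/mol of the barrier at B3LYP-D3(BJ)/def2-TZVP in eight of ten or more of these steps. For this step too the sum came within the allowance: 18.9 kcal/mol, 1.1 kcal/mol from its barrier at B3LYP-D3(BJ)/def2-TZVP; with nothing added the two barriers lie 1.5 kcal/mol apart; this step is one of the 130 steps counted.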